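`Fc1cccc([C:3](=[CH:11]/[CH:9]=[CH2:8])/[CH:1]=[CH:2]\[CH3:7])c1`

A meta-fluorophenyl group sits on C3 and a methyl group sits on C2, with C7 as its carbon and H7 as one of its hydrogens, in the reaction `Fc1cccc([C:3](=[CH:11]/[CH:9]=[CH2:8])/[CH:1]=[CH:2]\[CH3:7])c1>>Fc1cccc([C:3](/[CH:11]=[CH:9]\[CH3:8])=[CH:1]/[CH:2]=[CH2:7])c1`. The step drawn here, read from left to right, is a [1,7]-sigmatropic hydrogen shift.

The reactant is `C=C/C=C(\C=C/C)c1cccc(F)c1`, and C3 is its branch point. Besides the aryl group, C3 carries two unsaturated arms. In one arm, C3 is singly bonded to C1, C1 is doubly bonded to C2, and C2 bears the methyl group. In the other arm, C3 is doubly bonded to C11, C11 is singly bonded to C9, and C9 is doubly bonded to C8, a bare methylene end. Read from one reacting atom to the other, the chain runs C7, C2, C1, C3, C11, C9, C8. That makes seven carbons, with three double bonds alternating with single bonds between C2 and C8. The aryl group stands on C3, the fourth carbon from either end, while C1, C2, C9 and C11 each carry one hydrogen and no other group.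

One bond breaks and one forms: H7-C7 breaks, and H7-C8 forms. Along the chain, C2-C1, C3-C11 and C9-C8 each drop to a single bond. C7-C2, C1-C3 and C11-C9 each rise to a double bond.

The product `C=C/C=C(\C=C/C)c1cccc(F)c1` has a new methylene end at C7 and a new methyl group at C8, and only the labels tell its drawing from that of the reactant.

Both barriers count from the reactant at its lowest located minimum, at B3LYP-D3(BJ)/def2-SVP in the gas phase, with geometries and harmonic frequencies of that level; in this class one molecule passes through the saddle point. Zero-point energy is what a molecule's vibrations keep at absolute zero; a barrier takes in its change from starting point to saddle point. In electronic energy 20.8 kcal/mol, with zero-point energy 18.7 kcal/mol: this reaction's correction comes to -2.1 kcal/mol. Four in five of 333 counted reactions of the class show a correction from -3.0 kcal/mol to -2.2 kcal/mol, median -2.6 kcal/mol. For a further reaction of the class: its electronic barrier less 2.6 kcal/mol, margin 0.4 kcal/mol: enough in at least four of five counted reactions. For this reaction the median correction gives 18.2 kcal/mol, the computed barrier 18.7 kcal/mol: a gap of 0.5 kcal/mol, outside the margin.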